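We put the reaction on the board as drawn: `C[C:9]#[N:7].C#C[C:1](C)([C:2]#C)[NH2:3]>>[H]/[N:3]=[C:1](\C)C#C.C#[C:2]/[C:9](C)=[N:7]\[H]`. Which has come furthest at the transition state: the new bond from an ethynyl carbon to the nitrile carbon, or the new bond from the amine hydrogen to the nitrile nitrogen?

We have acetonitrile and a primary amine whose carbon also bears a methyl group and two ethynyl groups. C2-C9 and N7-H3 form, C1-C2 and N3-H3 break, and two imines come out, each with a methyl and an ethynyl group on carbon.

For the amine and the nitrile, each end of the path is one complex in which the molecules lie side by side.

Reactant end of the path, transition state, product end: in that order, the Wiberg orders (IAO basis, at B3LYP-D3(BJ)/def2-SVP) of the bonds that change: C2-C9 0.00, 0.78, 1.06; N7-H3 0.03, 0.28, 0.85; C1-C2 0.99, 0.46, 0.00; N3-H3 0.89, 0.62, 0.06; C1-N3 0.99, 1.31, 1.86; C9-N7 2.87, 2.17, 1.89.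

C2 is the inner carbon of the ethynyl group that leaves the amine carbon, C9 is the nitrile carbon, and H3 sits on the amine nitrogen in the drawing. In the calculation, among the bonds that form or break the one furthest along at the transition state is C2-C9, which forms, at 73% of its change in bond order; the one least far along is N7-H3, which forms, at 31%.

Over the bonds that form or break (C2-C9, N7-H3, C1-C2 and N3-H3), and not over those that only change their order, the synchronicity at the transition state comes to 0.77; at 1 all of them would have gone through the same share of their change in bond order.

Atom by atom, the IAO charge, at B3LYP-D3(BJ)/def2-SVP, in e at the reactant end of the path, the transition state, the product end: C2 -0.04, -0.10, -0.05; C1 0.13, 0.18, 0.19; N3 -0.54, -0.42, -0.40; H3 0.25, 0.26, 0.25; N7 -0.25, -0.36, -0.41; C9 0.16, 0.16, 0.16.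

N7 is the nitrile nitrogen, with C9 as its one neighbour in the drawing, and it is the atom that H3 ends on. By the computed charges, the largest shift toward negative charge among the named atoms on the way to the transition state is N7's: 0.11 e.

N3 is the amine nitrogen, attached to C1 and to two hydrogens, one of them H3. For this side of the six-membered ring of reacting atoms, the largest shift toward positive charge among the named atoms on the way to the transition state is N3's: 0.12 e.

The Wiberg orders of an atom's own changing bonds, summed at the reactant end of the path, then at the transition state, then at the product end: N7 (N7-H3 and C9-N7): 2.90, 2.45, 2.74, with its lowest value at the transition state; N3 (N3-H3 and C1-N3): 1.88, 1.93, 1.92, with less than 0.10 between the three.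

For the passage of the ethynyl group and H3 from amine to nitrile, we find a barrier of 58.3 kcal/mol in electronic energy above the separated molecules at ωB97M-V/def2-TZVP//B3LYP-D3(BJ)/def2-SVP in the gas phase.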